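Both paths start from the same molecule, end in the same molecule and run through the same drawn change: `CCOC(=O)[C:1]([O:3][CH2:5][CH:6]=[CH2:8])=[CH2:7]>>CCOC(=O)[C:1](=[O:3])[CH2:7][CH2:8][CH:6]=[CH2:5]`. The starting structure is `CCOC(=O)[C:1]([O:3][CH2:5][CH:6]=[CH2:8])=[CH2:7]`. In it C1 carries the ethyl ester group and holds C7 by a double bond and O3 by a single bond. O3 leads on to C5, C5 to C6, and C6 holds the terminal carbon C8 by a double bond. C7 and C8 are the two ends of a run of six atoms, C7, C1, O3, C5, C6, C8, and a bond between them closes that run on itself.

What has to change? C7-C8 forms and O3-C5 breaks. In the same step C1-O3 rises to a double bond, C5-C6 rises to a double bond, C7-C1 drops to a single bond and C6-C8 drops to a single bond. The product, `CCOC(=O)[C:1](=[O:3])[CH2:7][CH2:8][CH:6]=[CH2:5]`, then has O3 double-bonded to C1 beside the ester group, C7 and C8 as two methylene carbons in a chain, and C5 as the terminal carbon of a double bond to C6.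

Where, then, do the paths part? They make and break the same bonds and go by two names. On both, the reacting atoms form a ring of six atoms at the transition state. On the chair path these atoms lie roughly as in the chair form of cyclohexane, on the boat path roughly as in its boat form. Three questions stay open. How do the two saddle points compare in the lengths of the changing bonds? How high is each barrier above the common reactant? What goes with the gap between them?

The saddle points come one at a time, through their bond lengths and their bond orders. The bond orders are of Wiberg's kind, in the IAO basis, at B3LYP-D3(BJ)/def2-SVP. The chair saddle point shows C7-C8 at 2.29 Å and O3-C5 at 1.89 Å at the chair transition state. On average the two forming and breaking bonds stand at 42% of their change in bond order. The same structure has a synchronicity of 0.81 at the chair transition state.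

The boat saddle point shows C7-C8 at 2.38 Å and O3-C5 at 1.98 Å at the boat transition state. On average the two forming and breaking bonds stand at 45% of their change in bond order. The same structure has a synchronicity of 0.68 at the boat transition state. Where along the path do the two saddle points stand? The transition state is central in both paths.

Now the energies. Energies are given in electronic energy at ωB97M-V/def2-TZVP//B3LYP-D3(BJ)/def2-SVP in the gas phase, unless something else is named, and a barrier is counted from the reactant at its lowest located minimum. How high are the two barriers? In the calculation, going from the chair path to the boat path raises the barrier in electronic energy above the reactant at its lowest located minimum at ωB97M-V/def2-TZVP//B3LYP-D3(BJ)/def2-SVP in the gas phase by 5.7 kcal/mol, from 29.7 kcal/mol to 35.4 kcal/mol. With both barriers in place, the chair path is favoured over the boat path, of the paths computed.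

Both paths end at `C=CCCC(=O)C(=O)OCC`. What reaction energy does each come to? The reaction energy in electronic energy between the separate, relaxed molecules of the two sides at ωB97M-V/def2-TZVP//B3LYP-D3(BJ)/def2-SVP in the gas phase on the chair path, -16.4 kcal/mol, and that on the boat path, -16.4 kcal/mol, are about the same.

What separates the two saddle points? Start with the bond that breaks: O3-C5 at the chair transition state, 1.89 Å, is shorter than that bond at the boat transition state, 1.98 Å. The bond that forms comes next: C7-C8 at the chair transition state, 2.29 Å, is shorter than that bond at the boat transition state, 2.38 Å. How do the two structures stand in bond order? The mean share of their change in bond order that the two forming and breaking bonds have made at the chair transition state, 42%, and that at the boat transition state, 45%, are about the same. And their synchronicities? The synchronicity at the boat transition state, 0.68, is smaller than that at the chair transition state, 0.81. Which bond has gone further at the boat saddle point? At the boat transition state, O3-C5 is further along than C7-C8.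

A second reading of the two barriers comes from the geometry calculation: the barrier in electronic energy above the reactant at its lowest located minimum at B3LYP-D3(BJ)/def2-SVP in the gas phase on the chair path, 25.2 kcal/mol, is lower than that on the boat path, 30.0 kcal/mol.

Does the C7-C8 distance at the transition state go along with the barrier here?

In this pair the lower barrier in electronic energy above the reactant at its lowest located minimum at ωB97M-V/def2-TZVP//B3LYP-D3(BJ)/def2-SVP in the gas phase goes with the shorter C7-C8 distance at the transition state.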